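`C[N:9]([SiH3:1])[C:8](c1ccc([N+](=O)[O-])cc1)=[O:2]`

Start with what you can see on the left. N9 carries a methyl group and a silyl group, and it is bonded to C8. C8 bears a phenyl ring with a nitro group in the para position, and it has a double bond to O2. Here is the step as drawn: `C[N:9]([SiH3:1])[C:8](c1ccc([N+](=O)[O-])cc1)=[O:2]>>C/[N:9]=[C:8](\c1ccc([N+](=O)[O-])cc1)[O:2][SiH3:1]`.

The step drawn here, read from left to right, is a 1,3-shift of a silyl group from nitrogen to oxygen.

Which bonds change? Si1-O2 forms and Si1-N9 breaks. In the drawing, N9-C8 rises to a double bond and C8-O2 drops to a single bond.

What would you expect from these structures alone? The forecaster pictured silicon bridging nitrogen and oxygen at the saddle point. It reasoned that silicon would tolerate that arrangement well and that the small hydrogens on silicon would keep the cost of the tight geometry down. The forecaster argued that electron density on the oxygen would invite the silicon across. The forecaster judged that the nitro group would raise the barrier only marginally. The forecaster expected a stronger bond from silicon to oxygen than to nitrogen to favour the right-hand side. It expected the lost amide delocalization to pull the other way. It concluded that these effects would nearly cancel and that a net preference for the right-hand side would remain.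

Now for the numbers, and first the convention: barriers are counted from the reactant at its lowest located minimum; unless something else is named they are given in electronic energy, in the gas phase, at ωB97M-V/def2-TZVP//B3LYP-D3(BJ)/def2-SVP.

How high is the climb? The calculation finds a barrier in electronic energy above the reactant at its lowest located minimum at ωB97M-V/def2-TZVP//B3LYP-D3(BJ)/def2-SVP in the gas phase that comes to 10.9 kcal/mol. On the height of this saddle point, the blind forecast of 21.0 kcal/mol for the barrier in electronic energy above the reactant at its lowest located minimum at ωB97M-V/def2-TZVP//B3LYP-D3(BJ)/def2-SVP in the gas phase lies 10.1 kcal/mol over the calculated value.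

You can quote that same saddle point in other kinds of energy. Next stands a barrier in electronic energy with zero-point energy above the reactant at its lowest located minimum at ωB97M-V/def2-TZVP//B3LYP-D3(BJ)/def2-SVP in the gas phase that comes to 10.5 kcal/mol.

What is the enthalpy of activation? It is the heat content of the saddle point minus that of the reactant, with zero-point and thermal terms included in both.

That brings you to a barrier in enthalpy above the reactant at its lowest located minimum at ωB97M-V/def2-TZVP//B3LYP-D3(BJ)/def2-SVP in the gas phase that comes to 10.1 kcal/mol. The next rung is a barrier in free energy (harmonic, 1 atm) above the reactant at its lowest located minimum at ωB97M-V/def2-TZVP//B3LYP-D3(BJ)/def2-SVP in the gas phase that comes to 10.9 kcal/mol. The low modes give a barrier in free energy (low modes after Grimme, 1 atm) above the reactant at its lowest located minimum at ωB97M-V/def2-TZVP//B3LYP-D3(BJ)/def2-SVP in the gas phase that comes to 10.8 kcal/mol. The other standard state gives a barrier in free energy (harmonic, 1 M) above the reactant at its lowest located minimum at ωB97M-V/def2-TZVP//B3LYP-D3(BJ)/def2-SVP in the gas phase that comes to 10.9 kcal/mol and a barrier in free energy (low modes after Grimme, 1 M) above the reactant at its lowest located minimum at ωB97M-V/def2-TZVP//B3LYP-D3(BJ)/def2-SVP in the gas phase that comes to 10.8 kcal/mol.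

From where do you count? Take the end of the path as your zero and you find a barrier in electronic energy above the minimum at the reactant end of the path at ωB97M-V/def2-TZVP//B3LYP-D3(BJ)/def2-SVP in the gas phase that comes to 10.9 kcal/mol.

Where does the step lead? The step ends on a 3.0 kcal/mol reaction energy in electronic energy between the minima at the two ends of the path at ωB97M-V/def2-TZVP//B3LYP-D3(BJ)/def2-SVP in the gas phase. The same pair of minima has a 4.6 kcal/mol reaction energy in electronic energy between the minima at the two ends of the path at B3LYP-D3(BJ)/def2-SVP in the gas phase. Relaxed molecules show a 2.9 kcal/mol reaction energy in electronic energy between the separate, relaxed molecules of the two sides at ωB97M-V/def2-TZVP//B3LYP-D3(BJ)/def2-SVP in the gas phase. The blind forecast of -3.0 kcal/mol for the reaction energy in electronic energy between the separate, relaxed molecules of the two sides at ωB97M-V/def2-TZVP//B3LYP-D3(BJ)/def2-SVP in the gas phase lies 5.9 kcal/mol under the calculated value.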